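One bond has to be made and two broken in `CS[C:6](=[S:3])[O:8][C:1](C)(C)[CH2:7]c1ccco1>>CS[C:6]([SH:3])=[O:8].C[C:1](C)=[CH:7]c1ccco1`: H7-S3 forms, while H7-C7 and C1-O8 break. The step drawn here, read from left to right, is a Chugaev elimination.

A synthetic chemist reads this drawing bond by bond. In the reactant, C6 carries the methylthio group, the doubly bonded S3 and the singly bonded O8. O8 is joined to C1, a carbon with two methyl groups. C1 is joined to C7, and C7 holds H7 and the furan ring. Going round from H7 through C7, C1, O8, C6 and S3 and back to H7 gives the ring of six reacting atoms at the transition state.

The drawing shows more changes. C7-C1 rises to a double bond, O8-C6 rises to a double bond, and C6-S3 drops to a single bond. H7 passes from C7 to S3. O8 and S3 both stay on C6, and that fragment keeps its methylthio group, giving `CSC(=O)S`. The other molecule is the alkene `C[C:1](C)=[CH:7]c1ccco1`, with the furan ring still on C7 and the two methyl groups still on C1.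

Three things are open for anyone planning to use this step: where the top of the climb lies, how high it is, and in what order the bonds go.

Now the path itself. Here the level is B3LYP-D3(BJ)/def2-SVP in the gas phase, energies are told in electronic energy and a barrier is measured from the minimum at the reactant end of the path, save where something else is named. By bond order is meant the Wiberg bond order in the IAO basis, by charge the IAO charge.

Watch C1-O8 and the two bonds at H7: 50% into the stretch of the path in which the bonds change, the electronic energy at B3LYP-D3(BJ)/def2-SVP in the gas phase stands at 28.1 kcal/mol above the minimum at the reactant end of the path; H7-S3 is 1.96 Å long (bond order 0.18), H7-C7 is 1.15 Å long (0.71), C1-O8 is 2.05 Å long (0.38).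

Where does the transition state lie? The transition state comes at 67% of the stretch of the path in which the bonds change.

How far have the bonds come at that point? Judged by how far the bond changes have come at the transition state, 50% on average (under 40% early, over 60% late), the transition state is central; the per cent of the stretch says where it lies on the way, which is another measure.

How high is the top of the climb? The calculation gives a 29.7 kcal/mol barrier in electronic energy above the minimum at the reactant end of the path at B3LYP-D3(BJ)/def2-SVP in the gas phase, and beside it stands a 35.9 kcal/mol barrier in electronic energy above the minimum at the reactant end of the path at ωB97M-V/def2-TZVP//B3LYP-D3(BJ)/def2-SVP in the gas phase.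

Do the bonds change together or one after the other? Along the path C1-O8 changes before H7-C7. Along the path H7-S3 lags behind C1-O8. Along the path H7-C7 and H7-S3 change together. Along the path the bonds change in one stage.

For the three drawn bonds, C1-O8 is half changed at 45% of the stretch of the path in which the bonds change, H7-C7 is half changed at 71% of that stretch, and H7-S3 is half changed at 73% of that stretch.

Look again at H7, C7, S3 and the C1-O8 bond: 95% into the stretch of the path in which the bonds change, the electronic energy at B3LYP-D3(BJ)/def2-SVP in the gas phase stands at 19.1 kcal/mol above the minimum at the reactant end of the path; H7-S3 is 1.37 Å long (bond order 0.86), H7-C7 is 1.85 Å long (0.08), C1-O8 is 2.38 Å long (0.04).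

The path goes on beyond the point at 95% of that stretch: the energy there is still 15.5 kcal/mol above the minimum at the product end of the path. The step comes out with a reaction energy of 3.6 kcal/mol in electronic energy between the minima at the two ends of the path at B3LYP-D3(BJ)/def2-SVP in the gas phase.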